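At the reactant end of the path the two molecules are still separate, each with its bonds as drawn. The whole step reads `N#CC[N:6]=[N+:7]=[N-:1].C[C:4](C1CCCC1)=[CH2:8]>>C[C@:4]1(C2CCCC2)[N:6](CC#N)[N:7]=[N:1][CH2:8]1`.

On the left stands the azide `N#CC[N:6]=[N+:7]=[N-:1]`, a chain of three nitrogen atoms. N6 carries the cyanomethyl group and is bonded to N7, and N7 is bonded to the terminal N1. N7 bears the formal positive charge and N1 the formal negative one. Beside it stands the alkene `[CH2:8]=[C:4](C)C1CCCC1`, whose double bond joins C4 and C8. C4 carries a methyl group and a cyclopentyl ring, and C8 is a methylene end.

As drawn, from left to right, this step is a 1,3-dipolar cycloaddition of an azide to an alkene.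

Reading the two sides of the drawing against each other, two bonds form: N6-C4 and N1-C8. They close the five-membered ring of the product `C[C@@:4]1(C2CCCC2)[CH2:8][N:1]=[N:7][N:6]1CC#N`, which runs through C4, N6, N7, N1 and C8 and carries no formal charges. In this ring C4-C8 drops to a single bond, and N6-N7 drops to a single bond as well. N7 and N1 are drawn with a double bond between them. C4 now has four different neighbours, the methyl group, the cyclopentyl ring, N6 and C8, and is drawn as a stereocentre. The cyano group stands on the substituent of N6, among none of the bonds that form.

Energies and bond orders enter from here. What follows is electronic energy at B3LYP-D3(BJ)/def2-SVP in the gas phase, with each barrier counted from the complex of the two partners, wherever nothing else is named. By bond order is meant the Wiberg bond order in the IAO basis, by charge the IAO charge.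

Where do N6 and C4, and N1 and C8, stand near the start of the stretch in which the bonds change? At 2% of the stretch of the path in which the bonds change, the electronic energy at B3LYP-D3(BJ)/def2-SVP in the gas phase is 9.4 kcal/mol above the complex of the two partners, with N6-C4 at 2.57 Å (bond order 0.05), N1-C8 at 2.59 Å (0.06).

How high is the transition state that joins the two ends of the path? The calculation finds a barrier of 16.8 kcal/mol above the complex of the two partners, in electronic energy at B3LYP-D3(BJ)/def2-SVP in the gas phase. Beside it stands a barrier of 22.3 kcal/mol above the complex of the two partners, in electronic energy at ωB97M-V/def2-TZVP//B3LYP-D3(BJ)/def2-SVP in the gas phase.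

Where along the stretch does this transition state lie? 41% of the stretch of the path in which the bonds change lies before the transition state.

How far have the two forming bonds come, on the measure of their bond orders, at that transition state? Early or late is judged here by the bond orders: on average the two forming bonds have come 33% of their way at the transition state (early under 40%, late over 60%), which makes it early; the place on the way, in per cent of the stretch, is a second measure. The path runs in one stage.

What lengths and bond orders do N6-C4 and N1-C8 reach at the close of the stretch in which the bonds change? At 99% of the stretch of the path in which the bonds change, the electronic energy at B3LYP-D3(BJ)/def2-SVP in the gas phase is 14.1 kcal/mol below the complex of the two partners, with N6-C4 at 1.65 Å (bond order 0.84), N1-C8 at 1.50 Å (0.98).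

The point at 99% of that stretch is not the path's end: its energy stands 10.9 kcal/mol above the minimum at the product end of the path. The step as a whole has a reaction energy that comes to -25.0 kcal/mol between the minima at the two ends of the path, in electronic energy at B3LYP-D3(BJ)/def2-SVP in the gas phase.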